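`COC/[CH:2]=[CH:1]/[CH:4]=[CH:9]/COC[CH:6]=[CH2:5]`

A: Two bonds have to be made, C9-C6 and C2-C5, and the reaction as drawn is `COC/[CH:2]=[CH:1]/[CH:4]=[CH:9]/COC[CH:6]=[CH2:5]>>COC[C@H:2]1[CH2:5][C@@H:6]2COC[C@H:9]2[CH:4]=[CH:1]1`. No bond breaks: C1-C2, C9-C4 and C6-C5 each drop to a single bond, and C4-C1 rises to a double bond.

B: What does the product look like?

A: It has a six-membered ring with one double bond, fused to a five-membered ring that holds one oxygen. The methoxymethyl group stays on C2. As drawn, from left to right, this step is an intramolecular Diels-Alder reaction.

B: Where do the structures come from?

A: The saddle point and the minima on both sides were optimised at B3LYP-D3(BJ)/def2-SVP, and every other level is a single point on those structures. The saddle point is trans: at the reacting carbon-carbon bond, the two atoms on its carbons that lie in neither ring are on opposite sides of that bond.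

B: Then three questions stay open. How high is the barrier at the level of the geometry, what do the other levels give on those structures, and how far apart do the numbers stand?

A: The setting, unless another is named: electronic energy, B3LYP-D3(BJ)/def2-SVP, the gas phase, with a barrier measured from the reactant at its lowest located minimum. The climb from the reactant to the saddle point comes to a barrier of 22.3 kcal/mol at B3LYP-D3(BJ)/def2-SVP in the gas phase, in electronic energy, above the reactant at its lowest located minimum.

B: And the single points?

A: Changing the basis set, the calculation has a barrier of 25.4 kcal/mol at B3LYP-D3(BJ)/def2-TZVP//B3LYP-D3(BJ)/def2-SVP in the gas phase, in electronic energy, above the reactant at its lowest located minimum. On the same geometries, with the original basis set and a different functional, the step comes to a barrier of 25.7 kcal/mol at ωB97X-D/def2-SVP//B3LYP-D3(BJ)/def2-SVP in the gas phase, in electronic energy, above the reactant at its lowest located minimum.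

B: Now the reaction energies, in the same order.

A: The optimisation level itself yields a reaction energy of -32.7 kcal/mol at B3LYP-D3(BJ)/def2-SVP in the gas phase, in electronic energy, between the reactant and the product, each at its lowest located minimum. The single point with the new basis set yields a reaction energy of -26.0 kcal/mol at B3LYP-D3(BJ)/def2-TZVP//B3LYP-D3(BJ)/def2-SVP in the gas phase, in electronic energy, between the reactant and the product, each at its lowest located minimum. The single point with the different functional yields a reaction energy of -41.2 kcal/mol at ωB97X-D/def2-SVP//B3LYP-D3(BJ)/def2-SVP in the gas phase, in electronic energy, between the reactant and the product, each at its lowest located minimum.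

B: How far does each barrier stand from the one at the level of the geometry, basis set first?

A: From B3LYP-D3(BJ)/def2-SVP to B3LYP-D3(BJ)/def2-TZVP//B3LYP-D3(BJ)/def2-SVP the barrier, counted from the reactant at its lowest located minimum, rises by 3.1 kcal/mol; both barriers are in electronic energy in the gas phase.

B: And with the different functional?

A: From B3LYP-D3(BJ)/def2-SVP to ωB97X-D/def2-SVP//B3LYP-D3(BJ)/def2-SVP the barrier, counted from the reactant at its lowest located minimum, rises by 3.4 kcal/mol; both barriers are in electronic energy in the gas phase. Outside that comparison, ωB97M-V/def2-TZVP, which benchmarks usually find more accurate, gives this step a barrier of 27.2 kcal/mol and a reaction energy of -36.0 kcal/mol on the same geometries.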